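How high is the barrier in this step, and what does its transition state look like?

Let us begin with what the forecaster could see, and what not. It saw the two structures, the bonds that change, the level and the medium, and it saw no number from the calculation. You can stand in the same place, so here is the step as drawn: `C[C:9](=[O:1])[SiH2:3]c1ccc(C#N)cc1>>C[C:9][O:1][SiH2:3]c1ccc(C#N)cc1`. The step drawn here, read from left to right, is a 1,2-shift of silicon from carbon to oxygen in an acylsilane.

Read the left side slowly. C9 carries a methyl group, a double bond to O1 and the silicon Si3. Si3 carries two hydrogens and a benzene ring with a cyano group para to silicon. On the right side Si3 sits on O1, and C9 keeps only the methyl group and O1, so it ends as a divalent carbon. Si3-O1 forms, Si3-C9 breaks, and C9-O1 drops to a single bond.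

From there the forecaster began to reason. The forecaster pictured silicon bridging C9 and O1 on its way across. It expected the product to lie well above the reactant, since losing the carbonyl pi bond should cost a lot. It reasoned that the transition state should therefore be late. At that point the silicon-oxygen bond should be largely made and the silicon-carbon bond substantially stretched. It thought the aryl group with its cyano substituent should make Si3 more willing to accept the lone pair of O1. It expected the methyl group on C9 to help the new divalent carbon a little. Both effects should ease the barrier somewhat. The forecaster reasoned that a strong double bond must still be broken, so the step should keep a real barrier. It expected the breaking bond to be stretched past a normal silicon-carbon length. The forming bond should still be longer than a normal silicon-oxygen bond.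

Now let us turn to the calculation, taking the energy of the climb before the geometry. Barriers are counted from the reactant at its lowest located minimum; unless something else is named they are given in free energy (harmonic, 1 M), in the gas phase, at ωB97M-V/def2-TZVP//B3LYP-D3(BJ)/def2-SVP. For this step the calculation gives a barrier in free energy (harmonic, 1 M) above the reactant at its lowest located minimum at ωB97M-V/def2-TZVP//B3LYP-D3(BJ)/def2-SVP in the gas phase that comes to 26.9 kcal/mol. The blind forecast of 28.0 kcal/mol for the barrier in free energy (harmonic, 1 M) above the reactant at its lowest located minimum at ωB97M-V/def2-TZVP//B3LYP-D3(BJ)/def2-SVP in the gas phase was 1.1 kcal/mol too high, which counts as a hit. For the far end of the step, the calculation has a reaction energy in free energy (harmonic, 1 M) between the separate, relaxed molecules of the two sides at ωB97M-V/def2-TZVP//B3LYP-D3(BJ)/def2-SVP in the gas phase that comes to 25.6 kcal/mol.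

Next, look at the saddle point itself. The transition state has a single imaginary frequency of 139i cm-1. Think of that motion as shared between the two bonds. Si3-C9 makes up 87% of the stretching of the two forming and breaking bonds in the imaginary mode, and Si3-O1 makes up 13% of the stretching of the two forming and breaking bonds in the imaginary mode.

Take the breaking bond now. The reactant has an Si3-C9 distance of 1.95 Å at the reactant end of the path. The optimised transition state has an Si3-C9 distance of 2.11 Å at the transition state. The forecast of 2.15 Å for Si3-C9 was 0.04 Å too long, which counts as a hit.

The new bond gets the same treatment, starting from where it ends up. The product has an Si3-O1 distance of 1.74 Å at the product end of the path. In the transition state stands an Si3-O1 distance of 1.80 Å at the transition state. The forecast of 1.95 Å for Si3-O1 was 0.15 Å too long, which counts as a hit.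

Lengths are one view of the saddle point, and electrons are another. Charges are IAO charges and bond orders are Wiberg bond orders in the IAO basis, at B3LYP-D3(BJ)/def2-SVP. At silicon the path runs from Si3 with a charge of 0.69 e at the reactant end of the path to Si3 with a charge of 0.95 e at the transition state. At the carbon it runs from C9 with a charge of 0.15 e at the reactant end of the path to C9 with a charge of 0.05 e at the transition state. At the oxygen it runs from O1 with a charge of -0.37 e at the reactant end of the path to O1 with a charge of -0.46 e at the transition state.

That leaves your question about the look of the transition state. The computed structure has Si3-O1 with a bond order of 0.50, Si3-C9 with a bond order of 0.39 and C9-O1 with a bond order of 1.56. Si3-O1 has covered 72% of the way to its product bond order, and Si3-C9 has covered 59% of the way to its product bond order. The two forming and breaking bonds have made 66% of their change in bond order on average. The blind forecast that the transition state would be late holds: the saddle point is late.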